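Which bonds have to be made, and which change, when the two molecules in `CC(C)[N:2]=[N+:9]=[N-:1].C[C:7]1=[CH:5]C1>>CC(C)[N:2]1[N:9]=[N:1][C@@:7]2(C)C[C@@H:5]12` react?

As drawn, from left to right, this step is a 1,3-dipolar cycloaddition of an azide to an alkene.

Two bonds have to be made, N2-C5 and N1-C7, and each of them joins one molecule to the other. Two double bonds change as well: N2-N9 drops to a single bond, and C5-C7 drops to a single bond. N9-N1 is drawn as a double bond on both sides of the arrow.

Now take the molecules in turn. The azide is `CC(C)[N:2]=[N+:9]=[N-:1]`, a chain of three nitrogens, N2, N9 and N1, with an isopropyl group on N2. As drawn, N9 carries a positive formal charge, N1 a negative one, and N2 none. The alkene is `C[C:7]1=[CH:5]C1`, a ring of three carbons: C7, C5 and an unlabelled methylene carbon. The double bond between C5 and C7 lies inside that ring. C7 bears a methyl group and C5 a hydrogen.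

The new bonds pair the ends of the azide with the two alkene carbons. N2, with its isopropyl group, is joined to C5, the carbon with the hydrogen. N1, the terminal nitrogen with no substituent, is joined to C7, the carbon with the methyl group. N9 is the middle atom and gains no new partner. At the saddle point the reacting atoms N2, N9, N1, C7 and C5 form a ring of five atoms.

The product is `CC(C)[N:2]1[N:9]=[N:1][C@@:7]2(C)C[C@@H:5]12`. New in it is a ring of five atoms fused to the ring of three carbons, and the formal charges are gone. N2 now bears three single bonds, and C7 and C5 each bear a nitrogen in place of the double bond.

Both barriers count from the separated molecules, at B3LYP-D3(BJ)/def2-SVP, with geometries and harmonic frequencies of that level, as ideal gases at 298.15 K and 1 atm each; in this class two molecules meet at the saddle point.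

Added here are the changes in zero-point energy and thermal enthalpy and the entropy term, which is minus the temperature times the change in entropy.

In electronic energy 9.9 kcal/mol, in free energy 23.5 kcal/mol: this reaction's correction comes to +13.6 kcal/mol.

By itself the entropy term is +13.2 kcal/mol: two molecules that moved freely are one unit at the saddle point, and that motion is now vibration.

In the 470 reactions counted for this class the median correction is +13.9 kcal/mol, four in five from +12.9 kcal/mol to +15.1 kcal/mol; here it lies inside that range.

Among these reactions a correction of +13.9 kcal/mol brought the electronic barrier to the one in free energy, within a margin of 1.2 kcal/mol, in at least four cases in five.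

This reaction's own sum, 23.8 kcal/mol, misses the computed 23.5 kcal/mol by 0.3 kcal/mol: inside the margin.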